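Start with what stands at the reacting atoms in `C=[CH:2][O:5][C:8](N)=[CH2:9]>>C=[CH:2][CH2:9][C:8](N)=[O:5]`: O5 carries a vinyl group through C2, and on its other side it is bonded to C8, which bears an amino group and a double bond to the methylene end C9. This step is classed by the bonds that change in it: a carbon-carbon bond forms, a carbon-oxygen bond breaks, a carbon-oxygen single bond becomes a double bond and a carbon-carbon double bond becomes a single bond; the other members are steps that start from one molecule, taken from a public data set and computed anew, that share this pattern. Of a structure only the changing bonds, and which of them have an atom in common, decide on membership; 10 non-hydrogen atoms is the largest member's size.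

Reactant, for my later self: one neutral open chain, with O5 as an ether oxygen between two alkene carbons. C2 has one hydrogen, its bond to O5, and a double bond to the unlabelled terminal methylene carbon. C8 has no hydrogen: its three neighbours are the amino nitrogen, O5 and C9. C9 has two hydrogens and its double bond to C8. C2, O5, C8 and C9 are the reacting atoms, and at the saddle point they form a ring of four atoms. C2-O5 breaks and C2-C9 forms, which hands the vinyl group from oxygen to carbon. C8-O5 rises to a double bond and C8-C9 drops to a single bond. The product is an amide: C8 now bears a carbonyl oxygen, and C9 is a methylene linking C8 to the vinyl group.

Both barriers are electronic energies in the gas phase, counted from the minimum at the reactant end of the path, on geometries from B3LYP-D3(BJ)/def2-SVP. 54.0 kcal/mol at B3LYP-D3(BJ)/def2-SVP, 54.2 kcal/mol at ωB97M-V/def2-TZVP: this step's barrier moves by +0.2 kcal/mol between the two. For that change the class's median is +1.4 kcal/mol over 82 steps computed alike; eight of ten lie between -0.2 kcal/mol and +2.8 kcal/mol; this step lies inside that span. A median move of +1.4 kcal/mol is less than the scatter around it: the allowance counts for more than the median; for a next step of this class computed alike, add the class's median to its barrier at B3LYP-D3(BJ)/def2-SVP and allow 1.6 kcal/mol either way for the barrier at ωB97M-V/def2-TZVP: eight of ten or more of the counted steps lay inside. With nothing added this step's barrier at B3LYP-D3(BJ)/def2-SVP lies 0.2 kcal/mol from the one at ωB97M-V/def2-TZVP; the class's median brings it to 55.4 kcal/mol, which is 1.2 kcal/mol off: within the allowance; here the barrier at B3LYP-D3(BJ)/def2-SVP taken as it is lies nearer than the sum. This step is itself among the 82 steps counted.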